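`O=[C:9]1[CH2:5][C:2](Br)=[CH:7][C@@H:1](c2ccccc2)[O:3]1`

Two bonds have to break, C5-C9 and C1-O3, and both belong to the same ring. No bond has to form between atoms that are still apart: every other change is a change of order between atoms already joined.

The starting molecule is `O=[C:9]1[CH2:5][C:2](Br)=[CH:7][C@@H:1](c2ccccc2)[O:3]1`, a six-membered cyclic ester. Going round the ring, the carbonyl carbon C9 carries its own oxygen outside the ring and is bonded to the ring oxygen O3 and to the methylene carbon C5. C5 is joined to C2. C2 carries the bromine and is double-bonded to C7. C7 carries one hydrogen and is joined to C1. C1 is the stereocentre: it carries one hydrogen and the phenyl group, and its bond to O3 completes the ring.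

O3-C9 rises to a double bond, which leaves C9 with two double-bonded oxygens. C5-C2 rises to a double bond, C7-C1 rises to a double bond, and C2-C7 drops to a single bond. No hydrogen moves anywhere. The ring atoms part into a piece of three atoms counting the carbonyl oxygen, and an open chain of four carbons running C5, C2, C7, C1.

The small product is carbon dioxide, `O=[C:9]=[O:3]`, made of C9, O3 and the old carbonyl oxygen. The other product is the open-chain diene `Br[C:2](=[CH2:5])/[CH:7]=[CH:1]/c1ccccc1`. C5 is now its terminal methylene end and keeps both its hydrogens. The bromine stays on C2, an inner carbon of the diene, next to that methylene end. The phenyl group stays on C1, at the opposite end of the chain. C1 is no longer a stereocentre, and the double bond at C1 is drawn (E), with the phenyl group and C2 on opposite sides.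

A card of this reaction's class is counted over 53 reactions that we have computed ourselves, each with a path that joins its two ends; each is, as drawn, a retro-hetero-Diels-Alder loss of carbon dioxide from a 3,6-dihydro-2-pyranone to a diene; all of them are computed here along the path that forms the new stereogenic double bond in the (E) form, and start from a 3,6-dihydro-2-pyranone with groups at position 6 and on the double bond. A barrier counts from the minimum at the reactant end of the path; all energies are electronic, at ωB97M-V/def2-TZVP//B3LYP-D3(BJ)/def2-SVP in the gas phase. Eight of ten barriers of the card lie between 36.3 kcal/mol and 50.2 kcal/mol; the median is 40.6 kcal/mol. The card's test on itself: each member is left out in turn and given the median of the others; the mean absolute error is 4.9 kcal/mol, and 21% of the estimates lie within two kcal/mol. This reaction's own estimate, made without it, is 40.7 kcal/mol. The calculation gives a barrier of 37.6 kcal/mol. Against the card's middle eight tenths this barrier lies inside the span. The estimate missed by 3.1 kcal/mol, too high; that is smaller than the card's mean error of 4.9 kcal/mol. At the saddle point, for C5-C9 the card's middle eight tenths run from 1.69 Å to 1.81 Å, the card's estimate is 1.74 Å, the calculated length 1.71 Å; for C1-O3 the card's middle eight tenths run from 2.20 Å to 2.26 Å, the card's estimate is 2.23 Å, the calculated length 2.24 Å. The saddle point is central, judged by how far the bond changes have come.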